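Note to self: start with the bonds, by atom label, as the reaction is drawn: `[CH:8]#[N+:2][CH2-:6].C[C:5](C(F)(F)F)=[CH2:7]>>C[C@:5]1(C(F)(F)F)[CH:8]=[N:2][CH2:6][CH2:7]1`. Two bonds form, C8-C5 and C6-C7. C5-C7 drops to a single bond. Nothing is lost outright: every atom pair bonded on the left stays bonded on the right, and no hydrogen changes place. Quick check on the hydrogens: two on C6, two on C7, one on C8 and three on the methyl group, on both sides of the arrow.

The left partner is a nitrile ylide, three heavy atoms in a row: C8, N2, C6. C8 carries one hydrogen and is the carbon of the carbon-nitrogen triple bond. N2 bears the formal plus charge, and C6 is a methylene end with the formal minus charge. The right partner is an alkene with two different ends. C7 is a plain methylene end, while C5 carries a methyl group and a trifluoromethyl group. Neither group has a labelled atom, so neither appears in the list of changing bonds.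

Now follow the labels. C8 pairs with the substituted end, C5, and C6 pairs with the methylene end, C7. The other pairing of ends, C8 with C7 and C6 with C5, is not what this step draws. Both ends of the three-atom unit find a partner, so a ring closes. Walk around it: C5, C8, N2, C6, C7 and back to C5, five ring atoms, three from the ylide and two from the alkene.

The product is a neutral cyclic imine, and the formal charges on N2 and C6 are gone. The carbon-nitrogen triple bond of the ylide is drawn as a double bond in the product, with the one hydrogen still on C8. N2-C6 is drawn single on both sides. C5 ends up with four different neighbours, the methyl group, the trifluoromethyl group, C7 and C8, and the product is drawn with one configuration there.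

Each number in a solvent rests on single points at the gas-phase geometries, in electronic energy at B3LYP-D3(BJ)/def2-SVP, and is set against the gas phase; the barrier is counted from the complex of the two partners; up to 0.5 kcal/mol counts as about the same. The calculation gives this step a barrier of 7.6 kcal/mol in the gas phase. For acetonitrile, the conductor-like model raises the barrier by 0.3 kcal/mol; SMD raises it by 0.1 kcal/mol: both count as about the same as in the gas phase. For toluene, the conductor-like model raises the barrier by 0.2 kcal/mol; SMD lowers it by 0.3 kcal/mol: both count as about the same as in the gas phase. Acetonitrile and toluene leave the barrier about where the other does, 0.1 kcal/mol apart, both in the conductor-like model. The charges are IAO charges. The labelled atoms, as drawn, are C8, N2 and C6 of the ylide and C5 and C7 of the alkene: C8-C5 and C6-C7 form, and C5-C7 drops to a single bond. The labelled atoms bear about as much charge, whatever its sign, at the transition state as at the reactant end of the path. Of every 100 steps computed alike whose labelled atoms bear about as much charge, signs aside, at the transition state, acetonitrile in the conductor-like model lowers the barrier in 51, leaves it about the same in 33 and raises it in 16: this step is one of the 33 with about the same barrier; in SMD acetonitrile leaves this step's barrier about the same.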